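Student: How does the hydroxy aziridine `C#CC1(O)CN1` hand a hydrogen and a carbon to propene, and where along the way do the bonds change?

Tutor: Let us read the drawings before anything else. The labelled reaction is `C[CH:4]=[CH2:1].C#C[C:7]1([OH:3])N[CH2:9]1>>C#C[C:7](N[CH2:9][CH:4](C)[CH3:1])=[O:3]`. In the aziridine, C7 is a ring carbon that carries the hydroxyl group, made of O3 and H3, and also the ethynyl group. Its ring neighbours are the nitrogen and the methylene carbon C9. In propene, `[CH2:1]=[CH:4]C`, C4 is the inner alkene carbon with the methyl group, and C1 is the terminal methylene carbon. The product `C#CC(=O)NCC(C)C` is an open chain.

Compare the two sides and the list of changes writes itself. C1-H3 forms and C4-C9 forms. O3-H3 breaks and C9-C7 breaks, which opens the three-membered ring. C7-O3 rises to a double bond, and C4-C1 drops to a single bond. The atoms H3, O3, C7, C9, C4 and C1 make a ring of six atoms at the transition state.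

What would one expect from the structures alone? A forecaster reasoned that the carbinol carbon wants to collapse to a carbonyl and that the ring bond is the one it can shed. It expected a costly climb because two sigma bonds break in one motion and the alkene is unactivated. It also expected the relief of the small ring to take something off that cost. The forecaster thought that the ring bond is the weak link and should open before the hydroxyl gives up its hydrogen. It reasoned that the hydroxyl would turn acidic only once carbonyl character develops. The forecaster judged that the large driving force should put the transition state midway along the bond changes. It expected a single continuous passage over one saddle.

Now the calculation, with two conventions stated once. For energies, what follows is electronic energy at B3LYP-D3(BJ)/def2-SVP in the gas phase wherever nothing else is named, with each barrier counted from the complex of the two partners. For bonds, bond orders are Wiberg bond orders in the IAO basis.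

Walk the path from the reactant end and watch H3 between O3 and C1, and the gap between C4 and C9. On the way up, 24% into the stretch of the path in which the bonds change, the electronic energy at B3LYP-D3(BJ)/def2-SVP in the gas phase stands at 37.9 kcal/mol above the complex of the two partners; C1-H3 is 1.42 Å long (bond order 0.34), C4-C9 is 2.44 Å long (0.17), O3-H3 is 1.18 Å long (0.52), C9-C7 is 1.73 Å long (0.68). Where is the top? The calculation finds that the transition state lies at 31% of the stretch of the path in which the bonds change. The climb comes out as a barrier of 41.7 kcal/mol in electronic energy above the complex of the two partners at B3LYP-D3(BJ)/def2-SVP in the gas phase. On the same geometries the calculation gives a barrier of 49.8 kcal/mol in electronic energy above the complex of the two partners at ωB97M-V/def2-TZVP//B3LYP-D3(BJ)/def2-SVP in the gas phase. On the height: the blind forecast of 38.0 kcal/mol for the barrier in electronic energy above the complex of the two partners at B3LYP-D3(BJ)/def2-SVP in the gas phase came out 3.7 kcal/mol too low.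

How do the four bonds compare at the saddle? For the hydrogen, O3-H3 and C1-H3 are about equally far along at the transition state. Against the ring bond, O3-H3 is further along than C9-C7 at the transition state. On the sequence along the path: the blind forecast that C9-C7 would change before O3-H3 along the path is one that the numbers lean against: they put O3-H3 ahead, though not by enough on every measure for a firm call. On the place of the saddle: the forecast that the transition state would be central holds: judged by how far the bond changes have come, the transition state is central.

Next, look at the product end, where the open chain should be recognisable and the thing to check is the distance between C4 and C9. There, 98% into the stretch of the path in which the bonds change, the electronic energy at B3LYP-D3(BJ)/def2-SVP in the gas phase stands at -3.5 kcal/mol above the complex of the two partners; C1-H3 is 1.09 Å long (bond order 0.92), C4-C9 is 1.85 Å long (0.91), O3-H3 is 1.91 Å long (0.03), C9-C7 is 2.18 Å long (0.05). On the shape of the path: the blind forecast that the path would run in one stage holds: the path runs in one stage.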